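What is the barrier of the step `CC(C)(C)[N+:3](=[CH2:9])[O-:2].CS[C:1]#[C:7]C>>CS[C:1]1=[C:7](C)[CH2:9][N:3](C(C)(C)C)[O:2]1`, and how does its number depend on the way it is quoted?

Two new bonds have to be made, C9-C7 and O2-C1. C9-N3 drops to a single bond. C7-C1 is triple in the alkyne and double in the product. C9 is the methylene end of the nitrone and O2 is its oxygen, while N3 carries the tert-butyl group. On the alkyne, C1 carries the methylthio group and C7 the methyl group. The drawn product holds a ring of five atoms: O2, C1, C7, C9 and N3. As drawn, from left to right, this step is a 1,3-dipolar cycloaddition of a nitrone to an alkyne.

How high is the saddle point, from which zero is it counted, and what do the level and the medium change? Here the level is ωB97M-V/def2-TZVP//B3LYP-D3(BJ)/def2-SVP in the gas phase, energies are told in electronic energy and a barrier is measured from the separated molecules, save where something else is named. On that footing the calculation finds a barrier that comes to 14.0 kcal/mol in electronic energy above the separated molecules at ωB97M-V/def2-TZVP//B3LYP-D3(BJ)/def2-SVP in the gas phase.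

A second starting point yields a barrier that comes to 20.6 kcal/mol in electronic energy above the complex of the two partners at ωB97M-V/def2-TZVP//B3LYP-D3(BJ)/def2-SVP in the gas phase. How far apart do the two zeros lie at the level of the geometries? Counted from the complex of the two partners the barrier in electronic energy at B3LYP-D3(BJ)/def2-SVP in the gas phase is 9.6 kcal/mol higher than counted from the separated molecules. Keep basis-set superposition in mind: with a double-zeta basis, partners that sit close use each other's basis functions, so the complex and the saddle point both come out a few kcal/mol too low relative to the separated molecules.

What do other levels say on unchanged structures? One set of structures, the saddle point and the minima on both sides as optimised at B3LYP-D3(BJ)/def2-SVP, gives a barrier in electronic energy above the separated molecules in the gas phase of 8.1 kcal/mol at B3LYP-D3(BJ)/def2-SVP, 11.3 kcal/mol at PBE0-D3(BJ)/def2-TZVP, 11.6 kcal/mol at ωB97X-D/def2-SVP and 14.0 kcal/mol at ωB97M-V/def2-TZVP. Each shift against the level of the geometries can be read singly. With B3LYP-D3(BJ)/def2-SVP as the reference, PBE0-D3(BJ)/def2-TZVP//B3LYP-D3(BJ)/def2-SVP gives a barrier, counted from the separated molecules, that is 3.2 kcal/mol higher, in electronic energy in the gas phase. Next, with B3LYP-D3(BJ)/def2-SVP as the reference, ωB97X-D/def2-SVP//B3LYP-D3(BJ)/def2-SVP gives a barrier, counted from the separated molecules, that is 3.5 kcal/mol higher, in electronic energy in the gas phase.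

What does a continuum medium do to the barrier? Two solvents enter, each through two continuum models. The barrier, counted from the separated molecules, rises by 3.7 kcal/mol on the way from the gas phase into a conductor-like polarizable continuum model of acetonitrile, at B3LYP-D3(BJ)/def2-SVP, in electronic energy, and the barrier, counted from the separated molecules, rises by 3.0 kcal/mol on the way from the gas phase into the SMD (solvation model based on density) continuum model of acetonitrile, at B3LYP-D3(BJ)/def2-SVP, in electronic energy. For the second solvent, the barrier, counted from the separated molecules, rises by 2.1 kcal/mol on the way from the gas phase into a conductor-like polarizable continuum model of toluene, at B3LYP-D3(BJ)/def2-SVP, in electronic energy, and the barrier, counted from the separated molecules, rises by 2.0 kcal/mol on the way from the gas phase into the SMD (solvation model based on density) continuum model of toluene, at B3LYP-D3(BJ)/def2-SVP, in electronic energy.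

Where does the step lead? It ends in `CSC1=C(C)CN(C(C)(C)C)O1`. The path has a reaction energy that comes to -38.0 kcal/mol in electronic energy between the minima at the two ends of the path at B3LYP-D3(BJ)/def2-SVP in the gas phase. The calculation gives a reaction energy that comes to -42.2 kcal/mol in electronic energy between the minima at the two ends of the path at ωB97M-V/def2-TZVP//B3LYP-D3(BJ)/def2-SVP in the gas phase.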